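The question is which bonds change in the step `C[CH:4]([N:8]=[C:3]=O)[NH:1]O>>C/[CH:4]=[N:8]/[C:3](=O)[NH:1]O`, and how its barrier is corrected. The ring in which the bonds change at the saddle point has four atoms, and it runs C4, N1, C3, N8 and back to C4. A carbon-nitrogen bond forms, a carbon-nitrogen bond breaks, a carbon-nitrogen single bond becomes a double bond and a carbon-nitrogen double bond becomes a single bond: this pattern the step shares with the other members of its class, steps that start from one molecule, all from a public data set, all recomputed at one level. For the class it counts which bonds change and which of them share an atom, nothing else in the molecule; no member has more than 10 non-hydrogen atoms.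

The reactant is an open chain built on C4. This carbon bears a methyl group, a hydrogen, N1 and N8. N1 bears a hydrogen and a hydroxyl group. N8 is the nitrogen of an isocyanate group: it is double-bonded to C3, and C3 is double-bonded to an oxygen. Along the chain, N1 stands three bonds from C3, with C4 and N8 between them. Reactant and product are isomers. The N1-C3 bond forms and the C4-N1 bond breaks. N8-C3 drops to a single bond, and C4-N8 rises to a double bond. In the product, C3 is a carbonyl carbon bearing N1 and N8, and C4 is an imine carbon bearing a methyl group and a hydrogen.

Both barriers count from the minimum at the reactant end of the path, at B3LYP-D3(BJ)/def2-SVP in the gas phase, with geometries and harmonic frequencies of that level; in this class one molecule passes through the saddle point. A barrier with zero-point energy is the electronic barrier plus the change in the energy that vibrations retain at absolute zero. This step's barrier goes from 41.8 kcal/mol in electronic energy to 40.4 kcal/mol with zero-point energy: by -1.4 kcal/mol. 99 of this class's steps give a median correction of -1.6 kcal/mol; their middle four fifths span -2.5 kcal/mol to -0.8 kcal/mol; the step told here lies inside that range. An estimate for a further step of the class: its electronic barrier with 1.6 kcal/mol taken off, give or take 0.9 kcal/mol; at least four counted steps in five bear that out. Tried on this step: 41.8 kcal/mol with 1.6 kcal/mol taken off comes to 40.2 kcal/mol; the calculation gives 40.4 kcal/mol: 0.2 kcal/mol off, inside the margin.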